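The forecaster thought first of a formyl group that would move from one ring carbon to another. The starting structure `C[C@:9]1([CH:5]=O)C[CH-:6][NH+:4]=[N:3]1` is a five-membered ring in which C9 carries a methyl group and the formyl carbon C5, a methylene joins C9 to C6, and C6 bears a formal negative charge next to the positively charged N4. In the product `C[C:9]1=[N:3][NH:4][CH:6]([CH:5]=O)C1` the formyl group stands on C6, and no formal charges are left. With labels the step reads `C[C@:9]1([CH:5]=O)C[CH-:6][NH+:4]=[N:3]1>>C[C:9]1=[N:3][NH:4][CH:6]([CH:5]=O)C1`.

What has to happen to the bonds? C6-C5 forms and C9-C5 breaks. On the drawn structures the link between C9 and N3 becomes a double bond and the one between N4 and N3 a single bond.

How high should the barrier be? The forecaster reasoned that the carbanion at C6 would attack the carbonyl carbon while C9 lets it go. It reasoned that the collapse of the charged species to a neutral product should push the step along, and that the aldehyde should accept the carbanion readily. The forecaster pictured the formyl carbon bridging the two ring carbons across the methylene, and it thought that bending the group over the ring would be the main cost. A further cost was expected from the loss of the delocalisation that C6 shares with the two nitrogens. From these opposing influences the forecaster concluded that the barrier should be moderate.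

Where should the migrating carbon sit? The forecaster argued that an acyl carbon between two carbons would lie almost symmetrically, and that it should stay a little closer to the carbon it is leaving. The old bond was expected to be still partly intact while the new one would only be taking shape.

What look should the transition state have? The forecaster judged that the two partial bonds would be of like length, and it reasoned that the bridging requirement would offset the driving force. A central transition state was therefore expected.

Now the geometry of the saddle point. The reacting atoms form a ring of four atoms there, and the vibrational analysis has a single imaginary frequency of 488i cm-1. The new bond starts the comparison: the optimised structure has C6-C5 at 2.07 Å at the transition state, on its way to C6-C5 at 1.53 Å at the product end of the path. The blind forecast of 2.10 Å for C6-C5 at the transition state came out 0.03 Å too long, which counts as a hit.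

The departing bond is next. It begins with C9-C5 at 1.53 Å at the reactant end of the path, and the saddle point shows C9-C5 at 1.89 Å at the transition state. For this distance, the forecast of 1.90 Å for C9-C5 came out 0.01 Å too long, which counts as a hit.

How far have the two bonds come in bond order? A word on conventions: the bond orders are of Wiberg's kind, in the IAO basis and the charges are IAO charges, at B3LYP-D3(BJ)/def2-SVP. The analysis finds a C6-C5 bond order of 0.42 at the transition state and a C9-C5 bond order of 0.53. Put as progress, C6-C5 has covered 43% of the way to its product bond order, and C9-C5 has covered 43% of the way to its product bond order. The motion along the imaginary mode is shared out as well: of the stretching of the two forming and breaking bonds in the imaginary mode, C6-C5 makes up 49%. The two ring bonds to nitrogen show a C6-N4 bond order of 1.19 at the transition state and a C9-N3 bond order of 1.24, and the whole change carries a synchronicity of 0.99 at the transition state. As for the course of the path, the path has a single stage. On the position of the saddle point along it, the blind forecast that the transition state would be central holds: this is a central transition state.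

What do the energies say? Their convention comes before them: the level is ωB97M-V/def2-TZVP//B3LYP-D3(BJ)/def2-SVP in the gas phase and the energies are given in electronic energy, unless something else is named; a barrier is counted from the minimum at the reactant end of the path. The product end lies at a -26.3 kcal/mol reaction energy in electronic energy between the minima at the two ends of the path at ωB97M-V/def2-TZVP//B3LYP-D3(BJ)/def2-SVP in the gas phase. Two other functionals were applied to the climb; one yields a 21.6 kcal/mol barrier in electronic energy above the minimum at the reactant end of the path at B3LYP-D3(BJ)/def2-SVP in the gas phase. Another yields a 21.3 kcal/mol barrier in electronic energy above the minimum at the reactant end of the path at M06-2X/def2-TZVP//B3LYP-D3(BJ)/def2-SVP in the gas phase. The third functional returns a 20.9 kcal/mol barrier in electronic energy above the minimum at the reactant end of the path at ωB97M-V/def2-TZVP//B3LYP-D3(BJ)/def2-SVP in the gas phase. The blind forecast of 22.0 kcal/mol for the barrier in electronic energy above the minimum at the reactant end of the path at ωB97M-V/def2-TZVP//B3LYP-D3(BJ)/def2-SVP in the gas phase came out 1.1 kcal/mol too high, which counts as a hit.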